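Which bonds are made and broken in `CC(=O)c1ccc([C:2](=[O:9])[N:3](C)[SiH3:7])cc1>>CC(=O)c1ccc(/[C:2]([O:9][SiH3:7])=[N:3]\C)cc1`, and what stands at each reacting atom?

Si7-O9 has to be made and Si7-N3 has to be broken. The step drawn here, read from left to right, is a 1,3-shift of a silyl group from nitrogen to oxygen.

The reactant is a neutral amide, with no formal charge on any atom as drawn. Its carbonyl carbon C2 carries O9 by a double bond and N3 by a single bond, and its third neighbour is a carbon of a benzene ring. N3 is the amide nitrogen: beside C2 it bears a methyl group and the silyl group. O9 bears nothing beyond C2 in the reactant. Si7 is the silicon of the silyl group, and it carries three hydrogens on both sides of the arrow, so it has four single bonds in each structure. The benzene ring has six carbons and two substituents, set para to one another: one ring carbon bears C2, and the carbon opposite it bears an acetyl group. That acetyl group, with its own carbon-oxygen double bond, is drawn the same in reactant and product, and so are the ring and the methyl group on N3.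

In the product, N3-C2 rises to a double bond and C2-O9 drops to a single bond. O9 now bears the silyl group, N3 bears its methyl group and no silicon, and C2 keeps its benzene ring.

Geometries from B3LYP-D3(BJ)/def2-SVP; on them electronic energies in the gas phase, barriers from the reactant at its lowest located minimum. 10.9 kcal/mol at B3LYP/def2-SVP, 12.0 kcal/mol at B3LYP-D3(BJ)/def2-SVP: this step's barrier moves by +1.1 kcal/mol between the two. For that change the class's median is +1.0 kcal/mol over 92 steps computed alike; eight of ten lie between +0.5 kcal/mol and +1.4 kcal/mol; this step lies inside that span. In eight of ten or more of these steps the class's median, added to the barrier at B3LYP/def2-SVP, gave the barrier at B3LYP-D3(BJ)/def2-SVP to within 0.5 kcal/mol: on a next step of the class computed alike allow for that much. This step's own sum, 11.9 kcal/mol, misses its barrier at B3LYP-D3(BJ)/def2-SVP by 0.1 kcal/mol: within the allowance; without the median added the miss is 1.1 kcal/mol; this step is itself among the 92 steps counted.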